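`N#CCC1(CC#N)C[C:6](=[O+:1][O-:5])C1`

Two methylene groups flank the reacting carbon C6 in `N#CCC1(CC#N)C[C:6](=[O+:1][O-:5])C1>>N#CCC1(CC#N)C[C:6]2(C1)[O:1][O:5]2`, and the ring carbon opposite C6 carries two cyanomethyl groups. As drawn, from left to right, this step is a closure of a carbonyl oxide to a dioxirane. The reactant holds one ring, a cyclobutane. The product holds two rings, that cyclobutane and a three-membered ring of one carbon and two oxygens, and the two rings share a single spiro atom. On the reactant side, C6 has three bonded partners: the two methylene carbons and O1, and none of them is a hydrogen. C6 is joined to O1 by a double bond. O1 carries the formal positive charge and is joined to O5 by a single bond. O5 is the terminal oxygen and carries the formal negative charge. On the product side, C6 is the spiro atom, with four single bonds: two to the methylene carbons, one to O1 and one to O5. The new bond is C6-O5, which closes the three-membered ring between C6 and the oxygen-oxygen bond. C6-O1 drops to a single bond. As drawn, no bond between two atoms breaks. O1 and O5 are neutral in the product, each with two single bonds. The comparison is of electronic energies in the gas phase; by reaction energy is meant the difference between the reactant and the product, each at its lowest located minimum; the two levels differ in how the energy is computed, not in the structures: the geometries are those of B3LYP-D3(BJ)/def2-SVP. From B3LYP-D3(BJ)/def2-SVP to B3LYP-D3(BJ)/def2-TZVP this step's reaction energy goes from -22.8 kcal/mol to -20.8 kcal/mol; that is a shift of +2.0 kcal/mol. Among the 32 steps counted for this class, the median shift is +2.0 kcal/mol, with eight of ten between +1.1 kcal/mol and +2.6 kcal/mol; this step, not one of those counted, lies inside that span. As to a further step of the class, the class's rule gives that step's reaction energy at B3LYP-D3(BJ)/def2-TZVP as the one at B3LYP-D3(BJ)/def2-SVP plus 2.0 kcal/mol, allowing 0.9 kcal/mol (how far that span reaches from its median); what the margin covers is the shift's spread among the counted steps, not the error of either level. Worked on this step, -22.8 kcal/mol plus 2.0 kcal/mol makes -20.8 kcal/mol: the value at B3LYP-D3(BJ)/def2-TZVP, to the tenth; if the 2.0 kcal/mol is left out, the gap comes to 2.0 kcal/mol.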